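The drawn reaction, `CCC[C:2]1=[CH:5][C@H:7](C)[N:8]=[N:4][CH2:3]1>>CCC[C:2](/[CH:5]=[CH:7]/C)=[CH2:3].[N:8]#[N:4]`, places a propyl group on C2 and a methyl group on C7, while C3 carries two hydrogens and C5 one. The ring of the reactant has six atoms: the C2-C5 double bond on one side, the N4-N8 double bond on the other, with C7 and C3 linking them. C7 is bonded to N8, and C3 to N4. Both of these carbon-nitrogen links, C7-N8 and C3-N4, break. N4-N8 leaves as the triple bond of dinitrogen, C5-C2 drops to a single bond, and C7-C5 and C2-C3 each rise to a double bond. The step drawn here, read from left to right, is a retro-Diels-Alder loss of dinitrogen from a 3,6-dihydropyridazine to a diene.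

The saddle point and the minima on both sides were optimised at B3LYP-D3(BJ)/def2-SVP, and each other level named below is a single point on those geometries. How high is the barrier at each level? What does the change from the geometry's own level to M06-2X/6-31G(d) do to it, and what does the change to PBE0-D3(BJ)/def2-TZVP do? What follows is electronic energy at B3LYP-D3(BJ)/def2-SVP in the gas phase wherever nothing else is named, with each barrier counted from the reactant at its lowest located minimum. Taking the single points in turn, in electronic energy in the gas phase, the change from B3LYP-D3(BJ)/def2-SVP to M06-2X/6-31G(d)//B3LYP-D3(BJ)/def2-SVP raises the barrier, counted from the reactant at its lowest located minimum, by 3.0 kcal/mol. For the second single point, in electronic energy in the gas phase, the change from B3LYP-D3(BJ)/def2-SVP to PBE0-D3(BJ)/def2-TZVP//B3LYP-D3(BJ)/def2-SVP raises the barrier, counted from the reactant at its lowest located minimum, by 3.2 kcal/mol. As for the heights themselves, the barrier in electronic energy above the reactant at its lowest located minimum in the gas phase, always with the saddle point and the minima on both sides as optimised at B3LYP-D3(BJ)/def2-SVP, comes to 9.7 kcal/mol at B3LYP-D3(BJ)/def2-SVP, 12.6 kcal/mol at M06-2X/6-31G(d) and 12.8 kcal/mol at PBE0-D3(BJ)/def2-TZVP.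

The right side of the drawing holds two molecules, the diene `C=C(/C=C/C)CCC` and dinitrogen `N#N`. For the step as a whole, the calculation finds a reaction energy in electronic energy between the separate, relaxed molecules of the two sides at B3LYP-D3(BJ)/def2-SVP in the gas phase that comes to -30.9 kcal/mol. The first single point yields a reaction energy in electronic energy between the separate, relaxed molecules of the two sides at M06-2X/6-31G(d)//B3LYP-D3(BJ)/def2-SVP in the gas phase that comes to -30.8 kcal/mol. The second single point yields a reaction energy in electronic energy between the separate, relaxed molecules of the two sides at PBE0-D3(BJ)/def2-TZVP//B3LYP-D3(BJ)/def2-SVP in the gas phase that comes to -27.3 kcal/mol. Outside that comparison, ωB97M-V/def2-TZVP, which benchmarks usually find more accurate, gives this step a reaction energy of -35.2 kcal/mol on the same geometries.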